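`Cl[C:5]1=[CH:8][CH:2]=[CH:4]C1.N#C[C:7]#[CH:1]>>N#C[C:7]1=[CH:1][C@@H:4]2C[C@@:5]1(Cl)[CH:8]=[CH:2]2`

`C[C:5]1=[CH:8][CH:2]=[CH:4]C1.N#C[C:7]#[CH:1]>>C[C@:5]12C[C@H:4]([CH:2]=[CH:8]1)[CH:1]=[C:7]2C#N`

The two reactions drawn here belong to one class: read from left to right, each is a Diels-Alder reaction with an alkyne as the dienophile.

The chloro member and the methyl member differ at one position: C5 of the five-membered ring carries a chlorine atom in the chloro member and a methyl group in the methyl member. Each ring is a cyclopentadiene, with the double bonds C5-C8 and C2-C4 linked through C8-C2, and an unlabelled methylene carbon closing the ring between C4 and C5. The partner in both reactions is cyanoacetylene, an alkyne whose carbon C7 bears the cyano group and whose carbon C1 bears a hydrogen. Two bonds form, C5-C7 and C4-C1, and no bond breaks. C5-C8 drops to a single bond, C2-C4 drops to a single bond, C8-C2 rises to a double bond, and the triple bond C7-C1 becomes a double bond. The changed group stands directly on C5, a reacting atom that gains a bond. Each product is a norbornadiene: C5, C7, C1, C4, C2 and C8 form a six-membered ring, the methylene carbon bridges C4 and C5, and the chlorine atom or methyl group remains on the bridgehead C5, beside C7 with its cyano group.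

Gaps of 1.0 kcal/mol or less are left uncalled; both kinds of energy are computed on one set of geometries, optimised at B3LYP-D3(BJ)/def2-SVP, with the harmonic frequencies from there; the barriers are given at B3LYP-D3(BJ)/def2-SVP, in the gas phase, all of them; for either member a barrier is the height above the separated molecules; for the free energies every molecule counts as an ideal gas at 1 atm and 298.15 K; two freely moving molecules have become one body at the saddle point, which trades translation and rotation for vibration, and the free energy counts this trade where the electronic energy does not. For the chloro member the barrier in electronic energy is 10.0 kcal/mol, for the methyl member it is 7.1 kcal/mol: the methyl member has the lower barrier, by 2.9 kcal/mol. In free energy the calculation gives 22.2 kcal/mol for the chloro member and 19.7 kcal/mol for the methyl member: the methyl member has the lower barrier, by 2.5 kcal/mol. From electronic energy to free energy the chloro member's barrier moves by +12.2 kcal/mol and the methyl member's by +12.6 kcal/mol; with its sign, as the methyl member's barrier less the chloro member's, the gap reads -2.9 kcal/mol and then -2.5 kcal/mol: a move of 0.4 kcal/mol. Taking the counted pairs of the class together, 97 pairs of 133 reactions, by size, the median move is 12.4 kcal/mol for a barrier and 0.3 kcal/mol for a gap, and eight gaps of ten move by 0.7 kcal/mol or less; of the 62 pairs whose gap is called in electronic energy, the order in free energy is the same in 57, the reverse in none and too close to call in 5; this pair is among those counted. With a further pair of the class in view, carry the gap over from electronic energy to free energy unchanged and allow 0.7 kcal/mol, which covers eight cases of ten; a single barrier is another matter: its median move, 12.4 kcal/mol, is at least twice the gap's, 0.3 kcal/mol; none of these numbers says how accurate the harmonic treatment is. This pair's gap moves by 0.4 kcal/mol, within the allowance of 0.7 kcal/mol; the pair's order holds: the methyl member has the lower barrier in electronic energy and in free energy.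

How often such an estimate holds was counted on some computed cases of the class; for further cases it may hold less often.

B3LYP-D3(BJ)/def2-SVP puts the electronic barriers too low: on the same geometries ωB97M-V/def2-TZVP gives 17.2 kcal/mol for the chloro member and 15.7 kcal/mol for the methyl member.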